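The question: which number is "the barrier" of the step drawn below, and from where is that number counted?

Two bonds have to be made in `CO[c:9]1[cH:7][cH:5]o[cH:3]1.Fc1cc(F)cc([CH:6]=[O:4])c1>>CO[C:9]1=[CH:7][C@H:5]2O[C@@H:3]1[O:4][C@@H:6]2c1cc(F)cc(F)c1`: C5-C6 and C3-O4. None has to be broken outright. C6-O4 drops to a single bond, C5-C7 and C9-C3 drop to single bonds, and C7-C9 rises to a double bond. In the furan, C3 and C5 stand on either side of the ring oxygen, and C9 carries the methoxy group. C6 and O4 are the carbon and the oxygen of the aldehyde group, and C6 keeps its difluorophenyl ring. The new ring runs through C5, C6, O4, C3, C9 and C7 and has six atoms, while the old ring oxygen now bridges C3 and C5. At the transition state the reacting atoms form a ring of six atoms, and the mode is exo. As drawn, from left to right, this step is a hetero-Diels-Alder reaction of a diene with a heterodienophile.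

How high is the saddle point of this step? What happens to that number when its zero moves, when the method changes, and when the medium changes?

The setting, unless another is named: electronic energy, ωB97M-V/def2-TZVP//B3LYP-D3(BJ)/def2-SVP, the gas phase, with a barrier measured from the separated molecules. For this saddle point the calculation gives a barrier of 23.5 kcal/mol in electronic energy above the separated molecules at ωB97M-V/def2-TZVP//B3LYP-D3(BJ)/def2-SVP in the gas phase.

The two partners can also meet in a complex, and the count can start there. The same saddle point then carries a barrier of 30.5 kcal/mol in electronic energy above the complex of the two partners at ωB97M-V/def2-TZVP//B3LYP-D3(BJ)/def2-SVP in the gas phase.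

How far apart do the two zeros lie at the level that produced the geometries? Counted from the complex of the two partners the barrier in electronic energy at B3LYP-D3(BJ)/def2-SVP in the gas phase is 9.1 kcal/mol higher than counted from the separated molecules. One caution: in a basis of this size each partner borrows the other's basis functions once the two are close, which lowers the complex and the transition state by a few kcal/mol against the separated molecules (basis-set superposition).

Next comes the method. What does each one give on the same structures? Keeping the structures of the saddle point and of the minima on both sides as B3LYP-D3(BJ)/def2-SVP gave them, the barrier in electronic energy above the separated molecules in the gas phase is 22.9 kcal/mol at B3LYP-D3(BJ)/def2-SVP, 26.0 kcal/mol at B3LYP-D3(BJ)/def2-TZVP, 21.6 kcal/mol at M06-2X/6-31G(d), 23.6 kcal/mol at ωB97X-D/def2-SVP and 23.5 kcal/mol at ωB97M-V/def2-TZVP.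

Each of these can be set against the level that produced the geometries. Here, in electronic energy in the gas phase, the change from B3LYP-D3(BJ)/def2-SVP to B3LYP-D3(BJ)/def2-TZVP//B3LYP-D3(BJ)/def2-SVP raises the barrier, counted from the separated molecules, by 3.1 kcal/mol. Likewise, in electronic energy in the gas phase, the change from B3LYP-D3(BJ)/def2-SVP to M06-2X/6-31G(d)//B3LYP-D3(BJ)/def2-SVP lowers the barrier, counted from the separated molecules, by 1.3 kcal/mol. Finally, in electronic energy in the gas phase, the change from B3LYP-D3(BJ)/def2-SVP to ωB97X-D/def2-SVP//B3LYP-D3(BJ)/def2-SVP moves the barrier, counted from the separated molecules, by 0.7 kcal/mol: the two values count as about the same.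

The medium comes last, with two solvents, each through two continuum models. For the first solvent, the barrier, counted from the separated molecules, moves by 0.1 kcal/mol on the way from the gas phase into a conductor-like polarizable continuum model of acetonitrile, at B3LYP-D3(BJ)/def2-SVP, in electronic energy: the two values count as about the same; and the barrier, counted from the separated molecules, moves by 0.5 kcal/mol on the way from the gas phase into the SMD (solvation model based on density) continuum model of acetonitrile, at B3LYP-D3(BJ)/def2-SVP, in electronic energy: the two values count as about the same. For the second, the barrier, counted from the separated molecules, moves by 0.0 kcal/mol on the way from the gas phase into a conductor-like polarizable continuum model of toluene, at B3LYP-D3(BJ)/def2-SVP, in electronic energy: the two values count as about the same; and the barrier, counted from the separated molecules, moves by 0.0 kcal/mol on the way from the gas phase into the SMD (solvation model based on density) continuum model of toluene, at B3LYP-D3(BJ)/def2-SVP, in electronic energy: the two values count as about the same.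

Where does the step lead? The path has a reaction energy of 8.0 kcal/mol in electronic energy between the minima at the two ends of the path at ωB97M-V/def2-TZVP//B3LYP-D3(BJ)/def2-SVP in the gas phase. The calculation also finds a reaction energy of 15.6 kcal/mol in electronic energy between the minima at the two ends of the path at B3LYP-D3(BJ)/def2-SVP in the gas phase.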